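Let us begin with what the forecaster could see, and what not. It had the two drawn molecules, the list of bonds that change, the level of theory and the medium. It had no calculated length, no bond order and no energy. You are now in the same position, so look at the structures with me.

To name the molecules: partner A is `C=CC[N+:8](=[CH2:5])[O-:2]`, which bears O2, C5 and N8, and partner B is `[CH2:9]=[C:3](C)C=O`, which bears C3 and C9. In partner A the nitrogen N8 has a formal positive charge and carries an allyl group, the oxygen O2 has a formal negative charge, and C5 is a methylene end. In partner B the double bond runs from the methylene end C9 to C3, and C3 bears a methyl group and an aldehyde group. The whole step is `C=CC[N+:8](=[CH2:5])[O-:2].C[C:3](C=O)=[CH2:9]>>C=CC[N:8]1[CH2:5][CH2:9][C@:3](C)(C=O)[O:2]1`. Which bonds must be made? C5-C9 forms and O2-C3 forms. The product `C=CC[N:8]1[CH2:5][CH2:9][C@:3](C)(C=O)[O:2]1` has a ring of five atoms, and in it C3 has four neighbours other than hydrogen.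

How did the forecaster go on from there? The forecaster reasoned that the aldehyde group should make C9 the electrophilic end of the alkene. It expected the carbon C5 to attack there with a nucleophilic character, so that C5-C9 should already be short at the saddle point. The forecaster thought that O2 would hang back from C3, because C3 should be the less electrophilic carbon and carries both the methyl and the aldehyde group. The oxygen-carbon distance was therefore expected to stay the longer of the two. On the barrier, the forecaster argued that a partner A with no substituent on C5 should react readily and that partner B should be activated by its aldehyde group. With one new bond expected to be further along than the other, the forecaster judged that the transition state would be central.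

Now to the optimised saddle point, where the reacting atoms form a ring of five atoms in the endo arrangement, with the aldehyde carbonyl group s-cis to the reacting double bond beside it. What is the separation of the two carbons? The structure has a C5-C9 distance of 2.06 Å at the transition state. On this carbon-carbon contact, the forecast of 2.15 Å for C5-C9 was 0.09 Å too long, which counts as a hit. And the oxygen end? There the geometry shows an O2-C3 distance of 2.38 Å. The forecast of 2.45 Å for O2-C3 was 0.07 Å too long, which counts as a hit.

Distances are one measure, and you also want to know how much bonding is already there. A word on definitions: the charges are IAO charges and the bond orders are of Wiberg's kind, in the IAO basis, at B3LYP-D3(BJ)/def2-SVP. In these terms the calculation finds C5-C9 with a bond order of 0.46 at the transition state and O2-C3 with a bond order of 0.19. How does that compare with the whole change each bond has to make? C5-C9 stands at 45% of its change in bond order, and O2-C3 stands at 20% of its change in bond order. For the pair, the two forming bonds have made 33% of their change in bond order on average. As for where the saddle point lies along the way, the blind forecast that the transition state would be central does not hold: the transition state is early.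

What does the motion across the saddle point look like? The vibrational analysis returns a single imaginary frequency of 360i cm-1, and in it C5-C9 makes up 88% of the stretching of the two forming bonds in the imaginary mode.

That leaves the height of the climb. Before any energy you need the convention: energies are given in free energy (harmonic, 1 M) at ωB97M-V/def2-TZVP//B3LYP-D3(BJ)/def2-SVP in the gas phase, unless something else is named, and a barrier is counted from the complex of the two partners. How high is it, then? The computed profile has a barrier of 13.6 kcal/mol in free energy (harmonic, 1 M) above the complex of the two partners at ωB97M-V/def2-TZVP//B3LYP-D3(BJ)/def2-SVP in the gas phase. For the height, the blind forecast of 16.0 kcal/mol for the barrier in free energy (harmonic, 1 M) above the complex of the two partners at ωB97M-V/def2-TZVP//B3LYP-D3(BJ)/def2-SVP in the gas phase was 2.4 kcal/mol too high.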